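`N#[C:8][CH2:1][C@H:9](N)[OH:5]`

Three bonds carry this fragmentation: O5-C8 forms, while C1-C8 breaks and C9-O5 breaks. In the reactant `N#[C:8][CH2:1][C@H:9](N)[OH:5]` the cyano carbon C8 is attached to the methylene carbon C1, and C1 is attached to C9, which bears both the amino group and the hydroxyl oxygen O5. The hydroxyl group passes from C9 to C8, and the molecule parts into `N[CH:9]=[CH2:1]` and `N#[C:8][OH:5]`. In the drawn structures C9-C1 rises to a double bond. At the saddle point the reacting atoms C1, C8, O5 and C9 form a ring of four atoms.

The saddle point and the minima on both sides of it were optimised at B3LYP-D3(BJ)/def2-SVP in the gas phase; every other level discussed below is a single point on those structures. What this case allows one to ask is limited and specific. By how much does the barrier of this one step differ when the energy is taken at another level? And how high is the barrier at each of them?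

A convention is needed before any energy is quoted: unless something else is named, an energy here is an electronic energy at B3LYP-D3(BJ)/def2-SVP in the gas phase, and a barrier is counted from the minimum at the reactant end of the path.

The shifts come before the absolute values. Beginning with the level that differs from the geometry's own only by name of the dispersion term, set against B3LYP-D3(BJ)/def2-SVP, B3LYP/def2-SVP//B3LYP-D3(BJ)/def2-SVP moves the barrier, counted from the minimum at the reactant end of the path, by 0.2 kcal/mol, which counts as about the same, both in electronic energy in the gas phase. For the remaining level, set against B3LYP-D3(BJ)/def2-SVP, M06-2X/def2-TZVP//B3LYP-D3(BJ)/def2-SVP raises the barrier, counted from the minimum at the reactant end of the path, by 8.3 kcal/mol, both in electronic energy in the gas phase.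

As for the barriers themselves, the calculation shows that, with the saddle point and the minima on both sides kept as optimised at B3LYP-D3(BJ)/def2-SVP, the barrier in electronic energy above the minimum at the reactant end of the path in the gas phase comes to 64.1 kcal/mol at B3LYP-D3(BJ)/def2-SVP, 64.3 kcal/mol at B3LYP/def2-SVP and 72.4 kcal/mol at M06-2X/def2-TZVP.

The reaction energies are treated separately. The geometry's own level yields a reaction energy of 18.8 kcal/mol in electronic energy between the minima at the two ends of the path at B3LYP-D3(BJ)/def2-SVP in the gas phase. The first of the single points has a reaction energy of 18.9 kcal/mol in electronic energy between the minima at the two ends of the path at B3LYP/def2-SVP//B3LYP-D3(BJ)/def2-SVP in the gas phase. The other single point returns a reaction energy of 23.6 kcal/mol in electronic energy between the minima at the two ends of the path at M06-2X/def2-TZVP//B3LYP-D3(BJ)/def2-SVP in the gas phase.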